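`FC(F)[CH2:6][OH:9].Clc1cccc(C[CH:2]=[O:7])c1`

I read the groups as drawn. C6 carries O9, H6 and a neighbouring carbon with two fluorines. C2 is an aldehyde carbon, double-bonded to O7. Its other neighbour is a methylene group, and that leads to a ring bearing chlorine. I write the step down: `FC(F)[CH2:6][OH:9].Clc1cccc(C[CH:2]=[O:7])c1>>FC(F)[CH:6]=[O:9].Clc1cccc(C[CH2:2][OH:7])c1`. H6-C6 breaks and H6-C2 forms. O9-H9 breaks and H9-O7 forms. C6-O9 rises to a double bond, and C2-O7 drops to a single bond.

The step drawn here, read from left to right, is an uncatalysed transfer of two hydrogens from an alcohol to a carbonyl group.

How high is the climb? The forecaster reasoned that a transfer with no acid or base or metal would be demanding from the start. The forecaster reasoned that the two fluorines would make C6 a poor hydride donor. It thought the methylene and its chloroaryl ring would do little for C2. It expected these substituents to push the barrier up. Then the far end of the step. The forecaster reasoned that fluorines beside the new carbonyl would destabilize it. It expected the consumed aldehyde to carry no such penalty. It concluded that the exchange would be uphill.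

Now I need an energy. Here the level is ωB97M-V/def2-TZVP//B3LYP-D3(BJ)/def2-SVP in the gas phase, energies are told in electronic energy and a barrier is measured from the separated molecules, save where something else is named. The calculation gives a barrier that comes to 32.0 kcal/mol above the separated molecules, in electronic energy at ωB97M-V/def2-TZVP//B3LYP-D3(BJ)/def2-SVP in the gas phase. Concerning the climb, the blind forecast of 38.0 kcal/mol for the barrier in electronic energy above the separated molecules at ωB97M-V/def2-TZVP//B3LYP-D3(BJ)/def2-SVP in the gas phase was 6.0 kcal/mol too high.

I go through the kinds of energy one at a time. The next kind gives a barrier that comes to 29.0 kcal/mol above the separated molecules, in electronic energy with zero-point energy at ωB97M-V/def2-TZVP//B3LYP-D3(BJ)/def2-SVP in the gas phase. Then comes a barrier that comes to 28.4 kcal/mol above the separated molecules, in enthalpy at ωB97M-V/def2-TZVP//B3LYP-D3(BJ)/def2-SVP in the gas phase. The free energy of activation is the free energy of the saddle point minus that of the starting molecules in a chosen standard state. I now write a barrier that comes to 41.3 kcal/mol above the separated molecules, in free energy (harmonic, 1 atm) at ωB97M-V/def2-TZVP//B3LYP-D3(BJ)/def2-SVP in the gas phase. Changing the standard state gives a barrier that comes to 39.4 kcal/mol above the separated molecules, in free energy (harmonic, 1 M) at ωB97M-V/def2-TZVP//B3LYP-D3(BJ)/def2-SVP in the gas phase. Treating the low modes differently brings a barrier that comes to 42.8 kcal/mol above the separated molecules, in free energy (low modes after Grimme, 1 atm) at ωB97M-V/def2-TZVP//B3LYP-D3(BJ)/def2-SVP in the gas phase. The standard state changes once more for a barrier that comes to 40.9 kcal/mol above the separated molecules, in free energy (low modes after Grimme, 1 M) at ωB97M-V/def2-TZVP//B3LYP-D3(BJ)/def2-SVP in the gas phase.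

I keep the geometries and change the level. With the saddle point and the minima on both sides kept as optimised at B3LYP-D3(BJ)/def2-SVP, the barrier in electronic energy above the separated molecules in the gas phase comes to 23.1 kcal/mol at B3LYP-D3(BJ)/def2-SVP, 28.2 kcal/mol at B3LYP-D3(BJ)/def2-TZVP, 26.7 kcal/mol at ωB97X-D/def2-SVP, 30.8 kcal/mol at ωB97X-D/def2-TZVP and 32.0 kcal/mol at ωB97M-V/def2-TZVP. Now I take each against the reference. With B3LYP-D3(BJ)/def2-SVP as the reference, B3LYP-D3(BJ)/def2-TZVP//B3LYP-D3(BJ)/def2-SVP gives a barrier, counted from the separated molecules, that is 5.1 kcal/mol higher, in electronic energy in the gas phase. Next, with B3LYP-D3(BJ)/def2-SVP as the reference, ωB97X-D/def2-SVP//B3LYP-D3(BJ)/def2-SVP gives a barrier, counted from the separated molecules, that is 3.6 kcal/mol higher, in electronic energy in the gas phase. Then, with B3LYP-D3(BJ)/def2-SVP as the reference, ωB97X-D/def2-TZVP//B3LYP-D3(BJ)/def2-SVP gives a barrier, counted from the separated molecules, that is 7.7 kcal/mol higher, in electronic energy in the gas phase.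

I have one more set of shifts to go through. At B3LYP-D3(BJ)/def2-SVP, in electronic energy, a conductor-like polarizable continuum model of acetonitrile in place of the gas phase raises the barrier, counted from the separated molecules, by 1.8 kcal/mol. Next, at B3LYP-D3(BJ)/def2-SVP, in electronic energy, the SMD (solvation model based on density) continuum model of acetonitrile in place of the gas phase moves the barrier, counted from the separated molecules, by 0.8 kcal/mol: the two values count as about the same. Then, at B3LYP-D3(BJ)/def2-SVP, in electronic energy, a conductor-like polarizable continuum model of toluene in place of the gas phase raises the barrier, counted from the separated molecules, by 1.1 kcal/mol. And for the fourth model, at B3LYP-D3(BJ)/def2-SVP, in electronic energy, the SMD (solvation model based on density) continuum model of toluene in place of the gas phase moves the barrier, counted from the separated molecules, by 0.9 kcal/mol: the two values count as about the same.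

Now I go where the step leads. The blind forecast of 6.0 kcal/mol for the reaction energy in electronic energy between the separate, relaxed molecules of the two sides at ωB97M-V/def2-TZVP//B3LYP-D3(BJ)/def2-SVP in the gas phase was 0.5 kcal/mol too low, which counts as a hit. I note a reaction energy that comes to 6.5 kcal/mol between the separate, relaxed molecules of the two sides, in electronic energy at ωB97M-V/def2-TZVP//B3LYP-D3(BJ)/def2-SVP in the gas phase. I find a reaction energy that comes to 8.2 kcal/mol between the minima at the two ends of the path, in electronic energy at ωB97M-V/def2-TZVP//B3LYP-D3(BJ)/def2-SVP in the gas phase. I keep a reaction energy that comes to 8.4 kcal/mol between the minima at the two ends of the path, in electronic energy at B3LYP-D3(BJ)/def2-SVP in the gas phase.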